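Two bonds have to form in `[CH2:5]=[NH+:2][CH2-:3].CC[C:9]#[CH:1]>>CC[C:9]1=[CH:1][CH2:5][NH:2][CH2:3]1`: C5-C1 and C3-C9. C5-N2 drops to a single bond, and C1-C9 is drawn triple on the left and double on the right.

The step drawn here, read from left to right, is a 1,3-dipolar cycloaddition of an azomethine ylide to an alkyne.

Partner A is `[CH2:5]=[NH+:2][CH2-:3]`, which bears N2, C3 and C5, and partner B is `[CH:1]#[C:9]CC`, which bears C1 and C9. An ethyl group sits on C9 and a hydrogen on C1. C3 and C5 each carry two hydrogens, with the formal positive charge on N2 and the formal negative charge on C3. The product holds a ring of five atoms, and the ethyl group stays on C9.

One alkyne carbon bears the ethyl group and the other a hydrogen. How evenly do the two new bonds grow? The bond orders are of Wiberg's kind, in the IAO basis and the charges are IAO charges. At the transition state the reacting atoms form a ring of five atoms, with lengths of 2.51 Å for C5-C1 and 2.50 Å for C3-C9 at the transition state. The path ends with C5-C1 at 1.51 Å at the product end of the path and C3-C9 at 1.52 Å. In bond order, the bond order of C5-C1 at the transition state, 0.21, and that of C3-C9, 0.20, are about the same, and on average the two forming bonds stand at 19% of their change in bond order at the transition state. At the transition state, C5-C1 and C3-C9 are about equally far along, with a synchronicity of 0.99 at the transition state.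

What has become of the bonds already present in the two partners? The saddle point keeps C1-C9 with a bond order of 2.65 at the transition state, C5-N2 with a bond order of 1.36 and N2-C3 with a bond order of 1.35.

Where between reactant and product does this point lie? The saddle point is early. And how does the path run from end to end? Along the path C5-C1 and C3-C9 change together, and the path runs in one stage.

Which partner gives electrons? The level is B3LYP-D3(BJ)/def2-SVP in the gas phase, the energies are given in free energy (low modes after Grimme, 1 atm) and a barrier is counted from the separated molecules, unless something else is named. Of the two frontier pairings, the gap from the HOMO of partner B to the LUMO of partner A, 7.4 eV, is larger than the gap from the HOMO of partner A to the LUMO of partner B, 5.4 eV. As for the charge, partner A has given up 0.11 e of charge at the transition state, and partner B has taken up 0.11 e of charge at the transition state.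

How high is the climb to the saddle point? The calculation finds a 13.5 kcal/mol barrier above the separated molecules, in free energy (low modes after Grimme, 1 atm) at B3LYP-D3(BJ)/def2-SVP in the gas phase.

Where does the step end? The step closes with a -64.2 kcal/mol reaction energy between the separate, relaxed molecules of the two sides, in free energy (low modes after Grimme, 1 atm) at B3LYP-D3(BJ)/def2-SVP in the gas phase.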